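`CC(=O)C[CH2:7][c:2]1[n:1][o:6][c:8](=O)[o:3]1>>CC(=O)C[CH2:7][N:1]=[C:2]=[O:3].O=[C:8]=[O:6]`

`O=[c:8]1[o:6][n:1][c:2]([CH2:7]CC(F)(F)F)[o:3]1>>O=[C:8]=[O:6].FC(F)(F)C[CH2:7][N:1]=[C:2]=[O:3]`

Read from left to right, both reactions drawn here are of one class: each is a loss of carbon dioxide from a dioxazolone to an isocyanate (the Lossen type).

What stays the same: the acetyl member and the trifluoromethyl member both start from a dioxazolone, a five-membered ring of two carbons, one nitrogen and two oxygens. Note for later, walk the ring by label: C2, N1, O6, C8, O3, back to C2. C8 carries a carbonyl oxygen outside the ring, and C2 carries the side chain through its methylene carbon C7. In both reactions C7-N1 forms, C7-C2 breaks, N1-O6 breaks and C8-O3 breaks. So C7 swaps C2 for N1 as its partner, and the ring opens in two places. C2-O3 rises to a double bond, and so does O6-C8. The products are carbon dioxide, built from C8, O6 and the carbonyl oxygen, and an isocyanate with N1, C2 and O3 in a row and the chain on N1. The one thing that differs is the group at the end of the chain: an acetyl group in the acetyl member, a trifluoromethyl group in the trifluoromethyl member. It hangs on the unlabelled methylene next to C7, so the group stands one atom removed from any atom that gains or loses a bond.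

The geometries come from B3LYP-D3(BJ)/def2-SVP for both levels; for either member a barrier is the height above the reactant at its lowest located minimum; at 1.0 kcal/mol or less a gap counts as too close to call; all barriers here are electronic energies in the gas phase.

At M06-2X/def2-TZVP the calculation gives 46.9 kcal/mol for the acetyl member and 45.2 kcal/mol for the trifluoromethyl member; the gap is 1.7 kcal/mol, and the lower barrier is the trifluoromethyl member's.

At ωB97M-V/def2-TZVP, the acetyl member has a barrier of 43.0 kcal/mol and the trifluoromethyl member one of 41.5 kcal/mol; between the two lies a gap of 1.5 kcal/mol, the trifluoromethyl member being the lower.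

With the change of level the acetyl member's barrier moves by -3.9 kcal/mol and the trifluoromethyl member's by -3.7 kcal/mol; taken as the trifluoromethyl member's barrier less the acetyl member's, the gap is -1.7 kcal/mol at M06-2X/def2-TZVP and -1.5 kcal/mol at ωB97M-V/def2-TZVP, a move of 0.2 kcal/mol.

Taking the counted pairs of the class together, 269 pairs of 190 reactions, the median size of a barrier's move is 4.6 kcal/mol, that of a gap's move 0.1 kcal/mol; 0.2 kcal/mol or less is the move of eight gaps in ten; of the 44 pairs whose gap is called at M06-2X/def2-TZVP, the order at ωB97M-V/def2-TZVP is the same in 42, the reverse in none and too close to call in 2; the count takes in this pair too.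

If a further pair of this class is in question, carry the gap over from M06-2X/def2-TZVP to ωB97M-V/def2-TZVP unchanged and allow 0.2 kcal/mol, which covers eight cases of ten; against a gap's 0.1 kcal/mol, a barrier's own median move is 4.6 kcal/mol: twice as much or more; how true either level is lies outside these numbers.

With 0.2 kcal/mol, the move of this pair's gap lies within the allowance of 0.2 kcal/mol; the pair's order holds: the trifluoromethyl member has the lower barrier at M06-2X/def2-TZVP and at ωB97M-V/def2-TZVP.

How often such an estimate holds was counted on some computed cases of the class; for further cases it may hold less often.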